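`CC(C)(C)[C@@H:5]([C:1](C)=[O:7])[SiH3:4]>>CC(C)(C)/[CH:5]=[C:1](\C)[O:7][SiH3:4]`

`C[Si](C)(C)C[C@@H:5]([C:1](C)=[O:7])[SiH3:4]>>C[Si](C)(C)C/[CH:5]=[C:1](\C)[O:7][SiH3:4]`

The pair shown is made of two reactions of a single class: from left to right as drawn, a 1,3-shift of a silyl group from carbon to oxygen each time.

The tert-butyl member and the (trimethylsilyl)methyl member share the four atoms whose bonds change: C1, O7, C5 and Si4. On the left-hand side of each reaction stands a ketone, with C1 as its carbonyl carbon, double-bonded to O7 and bearing a methyl group; the neighbouring carbon C5 carries one hydrogen, the silyl group at Si4 and the group that varies. On the right-hand side stands a silyl enol ether, in which the silyl group is attached to oxygen. The Si4-O7 bond forms, and the Si4-C5 bond breaks. C5-C1 rises to a double bond, and C1-O7 drops to a single bond. The one group changed is the substituent on C5, so on both sides it sits directly on an atom whose bonds change. In the tert-butyl member it is attached through a quaternary carbon that bears three methyl groups. In the (trimethylsilyl)methyl member it is attached through a methylene carbon, and the silicon of the trimethylsilyl group stands next to that methylene carbon, two bonds from C5.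

The four numbers rest on the structures optimised at B3LYP-D3(BJ)/def2-SVP, on which the harmonic frequencies are computed at the same level; a reaction energy is, for both members, the difference between the reactant and the product, each at its lowest located minimum, left-hand side subtracted from right-hand side; which member has the lower, that is the more negative, reaction energy is said only for differences above 1.0 kcal/mol; what is compared throughout is the reaction energy at B3LYP-D3(BJ)/def2-SVP in the gas phase; free energy is meant at 298.15 K, with each molecule as an ideal gas at 1 atm. The reaction energies in electronic energy are -4.4 kcal/mol (the tert-butyl member) and -6.8 kcal/mol (the (trimethylsilyl)methyl member): the (trimethylsilyl)methyl member is lower in reaction energy by 2.4 kcal/mol. In free energy the reaction energy of the tert-butyl member is -4.4 kcal/mol and that of the (trimethylsilyl)methyl member -6.8 kcal/mol: the (trimethylsilyl)methyl member is lower in reaction energy by 2.4 kcal/mol. The difference, the (trimethylsilyl)methyl member's reaction energy less the tert-butyl member's, is what a formal exchange would cost or give: the (trimethylsilyl)methyl member's reaction forwards together with the tert-butyl member's backwards. The tert-butyl member's reaction energy shifts by 0.0 kcal/mol between electronic energy and free energy; the (trimethylsilyl)methyl member's shifts by 0.0 kcal/mol; the difference is -2.4 kcal/mol both times: unchanged to the tenth. The count for this class covers 196 pairs built from 185 reactions: the median sizes are 0.5 kcal/mol for the shift of a reaction energy and 0.6 kcal/mol for the change of a difference; in eight pairs out of ten the change stays at 1.2 kcal/mol or less; for the 145 pairs that can be ranked in electronic energy, the ranking in free energy is the same in 136, reversed in none and too close to call in 9; that count includes this pair. For one more pair from the class, the difference in free energy can be put equal to the one in electronic energy, a rule that is off by 1.2 kcal/mol or less eight times out of ten; of the 145 ranked pairs the ranking survives in 136; in this class one reaction energy alone shifts no more than a difference changes: 0.5 kcal/mol against 0.6 kcal/mol in the median; the 1.2 kcal/mol reflects how the differences scatter, not how accurate the harmonic treatment is. In this pair the difference is the same to the tenth at both settings, within the rule's 1.2 kcal/mol; and the (trimethylsilyl)methyl member keeps the lower reaction energy from electronic energy to free energy.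

How often such an estimate holds was counted on some computed cases of the class; for further cases it may hold less often.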